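`FC(F)(F)c1cccc([N:4]=[N+:9]=[N-:1])c1.O=C1OC(=O)[CH:5]=[CH:8]1`

Let's start with what stays the same in both reactions. The partner is one and the same ring, `O=C1OC(=O)[CH:5]=[CH:8]1`, with its double bond between C5 and C8. The azide group is also the same: N4 carries a phenyl ring, N9 stands in the middle, and N1 is the terminal nitrogen. Here is one of the two reactions as drawn: `FC(F)(F)c1cccc([N:4]=[N+:9]=[N-:1])c1.O=C1OC(=O)[CH:5]=[CH:8]1>>O=C1OC(=O)[C@@H:5]2[N:1]=[N:9][N:4](c3cccc(C(F)(F)F)c3)[C@H:8]12`. What happens to the atoms? N4-C8 and N1-C5 form, and a new ring of five atoms closes through N1, N9, N4, C8 and C5. C8-C5 drops to a single bond, and N4-N9 drops to a single bond as well.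

So what have we changed? Only the group on N4. In the reaction you just saw, that group is 3-(trifluoromethyl)phenyl. In the other, the azide is `Cc1ccc([N:4]=[N+:9]=[N-:1])cc1`, and the group is 4-methylphenyl. Notice where this sits: directly on N4, an atom that gains a bond. The phenyl ring stays; its substituent and that substituent's position differ.

That leaves you with two questions. What does the swap do to the barrier? And does it treat the bond at N4 and the bond at N1 differently? The drawing can't tell you how high a barrier is, so we turn to the calculation. One convention to keep in mind: unless the sentence names something else, read every energy as electronic energy at ωB97M-V/def2-TZVP on geometries from B3LYP-D3(BJ)/def2-SVP in the gas phase and every barrier as measured from the separated molecules. Now the swap itself: going from the 4-methylphenyl member to the 3-(trifluoromethyl)phenyl member raises the barrier in electronic energy above the separated molecules at ωB97M-V/def2-TZVP//B3LYP-D3(BJ)/def2-SVP in the gas phase by 1.3 kcal/mol, from 15.6 kcal/mol to 16.9 kcal/mol.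

Next, go to the transition states, one member at a time. N4-C8 touches the nitrogen that carries the varied group. N1-C5 closes at the other terminus of the azide. How long are these two bonds in the methyl member? N4-C8 at the transition state of the 4-methylphenyl member, 2.05 Å, and N1-C5, 2.07 Å, are about the same. And in the trifluoromethyl member? N4-C8 at the transition state of the 3-(trifluoromethyl)phenyl member, 2.05 Å, and N1-C5, 2.07 Å, are about the same.

How far has each bond come? To answer that, you need a convention for bond orders: the bond orders are of Wiberg's kind, in the IAO basis, at B3LYP-D3(BJ)/def2-SVP. In the methyl member, N1-C5 and N4-C8 are about equally far along at the transition state of the 4-methylphenyl member. Turning to the trifluoromethyl member, N1-C5 and N4-C8 are about equally far along at the transition state of the 3-(trifluoromethyl)phenyl member. Now put the two members side by side: the two members are about the same in the N4-C8 distance, the N1-C5 distance, the share of its change in bond order that N4-C8 has made and the share of its change in bond order that N1-C5 has made, all at the transition state. Where does each saddle point sit on its path? The transition state is central in both members.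

Where does the step end? The reaction energy in electronic energy between the separate, relaxed molecules of the two sides at ωB97M-V/def2-TZVP//B3LYP-D3(BJ)/def2-SVP in the gas phase for the 4-methylphenyl member, -24.4 kcal/mol, and that for the 3-(trifluoromethyl)phenyl member, -24.1 kcal/mol, are about the same. To close, set this pair of barriers beside the pair you began with: the barrier in electronic energy above the separated molecules at B3LYP-D3(BJ)/def2-SVP in the gas phase for the 4-methylphenyl member, 9.8 kcal/mol, is lower than that for the 3-(trifluoromethyl)phenyl member, 10.9 kcal/mol.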